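Which bonds change in this step, and how far, and which way, is its barrier corrected?

Begin with what sits at the reacting atoms, as drawn: `N=[C:2]=[CH2:4].CO[C:8](=O)[CH2:1]N>>[H]/N=[C:2](/[CH2:4][C:8](=O)OC)[CH2:1]N`. In this step two carbon-carbon bonds form, a carbon-carbon bond breaks and a carbon-carbon double bond becomes a single bond; the steps of its class, steps that start from two molecules, taken from a public data set and computed anew, all share this pattern of bonds between the same elements. For the class it counts which bonds change and which of them share an atom, nothing else in the molecules; no member has more than 10 non-hydrogen atoms.

The left-hand molecule is the parent ketenimine, a chain of three heavy atoms. C2 stands in the middle, doubly bonded on one side to a nitrogen that carries a hydrogen and on the other to the methylene end C4. The right-hand molecule is the methyl ester of glycine. Its C8 is the ester carbon, bearing the carbonyl oxygen and the methoxy group, and its C1 is a methylene carbon bearing the amino group. A single bond joins these two carbons, and C1-C8 breaks. The ester carbon C8 is bound to the methylene end of the other molecule as the new bond C4-C8 forms. The amino-bearing carbon C1 is bound to the central carbon as the new bond C1-C2 forms. C4-C2 drops to a single bond. At the saddle point the reacting atoms C1, C2, C4 and C8 form a ring of four atoms. In the product C2 is an imine carbon bearing two methylene groups, and C4 now bears the ester group.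

In this class two molecules meet at the saddle point; its barriers here are measured from the separated molecules, at B3LYP-D3(BJ)/def2-SVP, gas phase, on that level's own geometries and harmonic frequencies. At absolute zero the vibrations still hold energy, the zero-point energy; its change up to the saddle point corrects the electronic barrier. This step's barrier goes from 67.0 kcal/mol in electronic energy to 66.7 kcal/mol with zero-point energy: by -0.3 kcal/mol. 186 steps of the class are counted: their median correction is +0.9 kcal/mol, and four of five run from +0.1 kcal/mol to +1.5 kcal/mol; this step's correction lies under that range. To estimate a further step of this class, add 0.9 kcal/mol to its electronic barrier and expect to be within 0.8 kcal/mol, as for at least four in five counted steps. Here: 67.9 kcal/mol by the sum, 66.7 kcal/mol by the calculation: 1.2 kcal/mol apart, outside the margin.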